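`N#CC/C=[C:6]1/[CH2:5][C:3](=O)[O:7]1`

The bonds to be made and broken, C5-C3, O7-C6, C5-C6 and C3-O7, are read off the labelled reaction `N#CC/C=[C:6]1/[CH2:5][C:3](=O)[O:7]1>>N#CCC=[C:6]=[CH2:5].O=[C:3]=[O:7]`. As drawn, from left to right, this step is a loss of carbon dioxide from a 4-alkylidene beta-lactone to an allene. The left side is a single molecule whose four-membered ring consists of C3, C5, C6 and O7. C3 is the carbonyl carbon of the lactone and bears a doubly bonded oxygen outside the ring, and C5 is a methylene carbon. C6 bears an exocyclic double bond to a carbon that carries a cyano group through one methylene. The right side holds two molecules: the allene, with C6 as its central carbon and C5 as its terminal methylene carbon, and carbon dioxide, made up of C3, O7 and the carbonyl oxygen. C5-C3, between the methylene carbon and the carbonyl carbon, breaks. O7-C6, between the ring oxygen and the alkylidene ring carbon, breaks as well. C5-C6 rises to a double bond, and C3-O7 rises to a double bond. Both reaction energies are taken between the separate, relaxed molecules of the two sides, the reactant side's energy being taken off the product side's; in this class one molecule becomes two; the geometries, the harmonic frequencies and the energies all come from one level, B3LYP-D3(BJ)/def2-SVP in the gas phase. The electronic reaction energy of this step, 1.1 kcal/mol, becomes -2.2 kcal/mol with zero-point energy: the correction amounts to -3.3 kcal/mol. Zero-point energy is what vibrations hold even at absolute zero; where one molecule splits, some of its vibrations turn into translation and rotation of the two parts, which takes from the product side's zero-point energy. Over all 8,144 computed steps in which one molecule becomes two, whatever their class, none larger than 24 non-hydrogen atoms, the corrections centre on a median of -3.8 kcal/mol, with four in five between -5.0 kcal/mol and -2.4 kcal/mol; so a step of no known class is estimated by its electronic reaction energy less 3.8 kcal/mol, with 1.4 kcal/mol as the margin. For the 60 steps counted in this class alone the correction has a median of -3.1 kcal/mol and spans -3.3 kcal/mol to -2.9 kcal/mol in four cases of five; the step told here stands at the lower end of that range. The finer rule puts the reaction energy with zero-point energy of a further step of the class at its electronic reaction energy less 3.1 kcal/mol, margin 0.2 kcal/mol, as far as that range reaches from the median; it is the correction's spread that the margin measures: how accurate the reaction energy is at this level is another matter. On this step the coarser rule gives -2.7 kcal/mol against -2.2 kcal/mol computed: 0.5 kcal/mol apart, inside the coarser rule's margin of 1.4 kcal/mol. With the class known, 1.1 kcal/mol less 3.1 kcal/mol comes to -2.0 kcal/mol, which leaves 0.2 kcal/mol to the computed -2.2 kcal/mol, inside the class's margin of 0.2 kcal/mol; of the two the class's rule lands nearer.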